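`C=[C:2]1[CH-:7][N@@+:5]1(C)N`

As drawn, the reacting nitrogen N5 carries a methyl group and an amino group, the reacting carbon C2 carries an exocyclic methylene group, and the reacting carbon C7 carries one hydrogen: `C=[C:2]1[CH-:7][N@@+:5]1(C)N>>C=[C:2]=[CH:7][N:5](C)N`. Sorted by what happens to the bonds, this step stands with steps that start from one molecule, from a public data set, recomputed at one level, in which likewise a carbon-nitrogen bond breaks and a carbon-carbon single bond becomes a double bond. The class takes in which changing bonds share an atom and leaves out all else in a structure; in size the members go up to 10 non-hydrogen atoms.

The reactant is a single molecule built on a three-membered ring of C2, C7 and N5. The ring nitrogen N5 has four bonds to heavy atoms, namely to C2, to C7, to the methyl carbon and to the amino nitrogen. It is drawn with a formal positive charge and a defined configuration. C7 is drawn with a formal negative charge, so the molecule is neutral overall, with the two opposite charges on neighbouring ring atoms. C2 bears no hydrogen, and its double bond to the methylene carbon lies outside the ring. In the step, N5-C2 breaks, so the ring opens, and C7-C2 rises to a double bond. The product is an open chain with no formal charges. C2 now bears two double bonds, one to the methylene carbon and one to C7, and C7 links this chain of carbons to N5. N5 now has three bonds and has lost its defined configuration as drawn.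

Measured from the minimum at the reactant end of the path, the two barriers share one level, B3LYP-D3(BJ)/def2-SVP, which also gave geometries and harmonic frequencies; the gas counts as ideal, 1 atm, 298.15 K; in this class one molecule passes through the saddle point. A free energy of activation holds more than the electronic barrier: the changes in zero-point energy and thermal enthalpy, and the entropy change times minus the temperature. For this step the calculation gives 7.3 kcal/mol in electronic energy and 5.4 kcal/mol in free energy: its correction is -1.9 kcal/mol. The entropy term alone comes to -0.5 kcal/mol: a single molecule keeps its translation and nearly all its rotation on the way to the saddle point. -1.0 kcal/mol is the median correction over 74 of the class's steps, and -1.6 kcal/mol to -0.5 kcal/mol holds four in five of them; the step told here lies under that range. Taking 1.0 kcal/mol off the electronic barrier of each of these steps gave the one in free energy to within 0.6 kcal/mol in at least four cases in five: the margin to keep. Tried on this step: 7.3 kcal/mol with 1.0 kcal/mol taken off comes to 6.3 kcal/mol; the calculation gives 5.4 kcal/mol: 0.9 kcal/mol off, outside the margin.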